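`C/[CH:7]=[CH:3]\CO.Clc1ccc([C:5](=[O:1])[O:8][OH:9])cc1`

One thing changes: the group on C5. I take `Clc1ccc([C:5](=[O:1])[O:8][OH:9])cc1`, with 4-chlorophenyl there, and `Fc1c(F)c(F)c([C:5](=[O:1])[O:8][OH:9])c(F)c1F`, with pentafluorophenyl there. The other partner stays `C/[CH:7]=[CH:3]\CO`. I write out the reaction for the first member: `C/[CH:7]=[CH:3]\CO.Clc1ccc([C:5](=[O:1])[O:8][OH:9])cc1>>C[C@H:7]1[C@@H:3](CO)[O:9]1.Clc1ccc([C:5]([OH:1])=[O:8])cc1`.

I read off the bonds. C7-O9, C3-O9 and H9-O1 form. O9-H9 and O9-O8 break. So O9 ends up bridging C3 and C7, and H9 ends up on O1. C3-C7 and C5-O1 each drop to a single bond and O8-C5 rises to a double bond. O1 gains H9 and O8 loses O9. The group stands on C5, and C5 is bonded to both of those oxygens.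

What does the change do to the barrier? How far has each bond come at the saddle point? Where does the step end?

I go to the energies. The setting, unless another is named: electronic energy, ωB97M-V/def2-TZVP//B3LYP-D3(BJ)/def2-SVP, the gas phase, with a barrier measured from the separated molecules. From the 4-chlorophenyl member to the pentafluorophenyl member the barrier in electronic energy above the separated molecules at ωB97M-V/def2-TZVP//B3LYP-D3(BJ)/def2-SVP in the gas phase goes down by 2.1 kcal/mol, from 17.2 kcal/mol to 15.1 kcal/mol.

Now the transition state of each member. Bond orders are Wiberg bond orders in the IAO basis and charges are IAO charges, at B3LYP-D3(BJ)/def2-SVP.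

I start at the two oxygens on C5. O9-O8 breaks at one and H9-O1 forms at the other. How do these two bonds stand? At the transition state of the 4-chlorophenyl member, H9-O1 is less advanced than O9-O8, and at the transition state of the pentafluorophenyl member, H9-O1 is less advanced than O9-O8.

Next comes O9-H9. How does it stand against O9-O8? O9-O8 is further along than O9-H9 at the transition state of the 4-chlorophenyl member, and at the transition state of the pentafluorophenyl member, O9-O8 is further along than O9-H9.

I stay with those oxygens and read their charges. I note -0.34 e on O8 at the transition state of the 4-chlorophenyl member beside -0.50 e on O1. Across the pair I note -0.32 e on O8 at the transition state of the pentafluorophenyl member beside -0.48 e on O1.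

Now the two carbons. Do C7-O9 and C3-O9 come in evenly? C3-O9 and C7-O9 are about equally far along at the transition state of the 4-chlorophenyl member, and C3-O9 and C7-O9 are about equally far along at the transition state of the pentafluorophenyl member.

How do they stand against O9-H9? C7-O9 is further along than O9-H9 at the transition state of the 4-chlorophenyl member, and at the transition state of the 4-chlorophenyl member, O9-H9 is less advanced than C3-O9. At the transition state of the pentafluorophenyl member, C7-O9 is further along than O9-H9, and C3-O9 is further along than O9-H9 at the transition state of the pentafluorophenyl member.

And against H9-O1 in the pentafluorophenyl member? At the transition state of the pentafluorophenyl member, H9-O1 is less advanced than C7-O9, and C3-O9 is further along than H9-O1 at the transition state of the pentafluorophenyl member.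

What about the shares of bond change and the remaining charges, member against member? The two members are about the same in the share of its change in bond order that C7-O9 has made, the share of its change in bond order that C3-O9 has made, the share of its change in bond order that H9-O1 has made, the share of its change in bond order that O9-H9 has made, the share of its change in bond order that O9-O8 has made, the charge on C7, the charge on C3, the charge on O9 and the charge on H9, all at the transition state.

Where on the path does this saddle point sit? The transition state is early in both members.

Where does the step end? The reaction energy in electronic energy between the separate, relaxed molecules of the two sides at ωB97M-V/def2-TZVP//B3LYP-D3(BJ)/def2-SVP in the gas phase for the 4-chlorophenyl member, -55.5 kcal/mol, and that for the pentafluorophenyl member, -56.0 kcal/mol, are about the same.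

One question remains: what do the two barriers look like at the geometry's own level? The barrier in electronic energy above the separated molecules at B3LYP-D3(BJ)/def2-SVP in the gas phase for the pentafluorophenyl member, 3.4 kcal/mol, is lower than that for the 4-chlorophenyl member, 5.2 kcal/mol.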